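Which bonds have to be made and broken in `O=[C:3]=[CH:4]Br.C1C[CH:6]=[CH:9]1>>O=[C:3]1[C@H:4](Br)[C@@H:6]2CC[C@H:9]12`?

The step drawn here, read from left to right, is a [2+2] cycloaddition of a ketene with an alkene to a cyclobutanone.

Two bonds form, C4-C6 and C3-C9, and no bond breaks outright. C4-C3 drops to a single bond, and C9-C6 drops to a single bond.

What does each molecule bring to those bonds? The ketene is bromoketene: C3 is its central carbon, double-bonded to oxygen and to C4, and C4 carries the bromine and one hydrogen. The alkene is cyclobutene: C6 and C9 are its double-bonded ring carbons, each with one hydrogen, and two methylene groups complete its four-membered ring.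

What is new in the product? A second four-membered ring of C3, C4, C6 and C9 is fused to the old ring along C9-C6, with C3 as its ketone carbon.

Counted from the separated molecules: electronic energies, gas phase, geometries from B3LYP-D3(BJ)/def2-SVP throughout. -7.0 kcal/mol: by so much this step's barrier moves from B3LYP/def2-SVP, 28.7 kcal/mol, to B3LYP-D3(BJ)/def2-SVP, 21.7 kcal/mol. That move has a median of -6.1 kcal/mol in its class (76 steps computed alike) and runs from -7.0 kcal/mol to -5.2 kcal/mol in eight of ten: this step lies at the lower edge of that span. With the median of the class added, the barrier at B3LYP/def2-SVP met the one at B3LYP-D3(BJ)/def2-SVP within 0.9 kcal/mol in eight of ten or more of the counted steps; the same sum and allowance serve for a next step computed alike. For this step the sum of 28.7 kcal/mol and the median is 22.6 kcal/mol; the barrier at B3LYP-D3(BJ)/def2-SVP is 21.7 kcal/mol, 0.9 kcal/mol away, within the allowance; without the median the distance is 7.0 kcal/mol. This step is itself among the 76 steps counted.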